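The question is what a chlorine on the migrating ring does to the barrier of a shift of an aryl group from boron to nitrogen. In the 3-chlorophenyl member, `C[N:7]([Cl:3])[B-:8]1([c:5]2cccc(Cl)c2)OCCO1`, B8 carries a formal negative charge and bears two ring oxygens, the nitrogen N7 and the aryl ring through C5, while N7 carries a methyl group and Cl3. The reaction as drawn is `C[N:7]([Cl:3])[B-:8]1([c:5]2cccc(Cl)c2)OCCO1>>C[N:7]([B:8]1OCCO1)[c:5]1cccc(Cl)c1.[Cl-:3]`. Three bonds change: C5-N7 forms, C5-B8 breaks and N7-Cl3 breaks, so the ring passes from B8 to N7 and chloride leaves. The phenyl member, `C[N:7]([Cl:3])[B-:8]1([c:5]2ccccc2)OCCO1`, carries a hydrogen where the other has the ring chlorine. That chlorine stands on a ring carbon two bonds away from C5, on no atom that gains or loses a bond and next to none.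

The forecaster pictured C5 as an internal nucleophile bridged between B8 and N7. It expected a partial positive charge on the ring at the transition state. The forecaster reasoned that a chlorine in this position would withdraw density from C5 through the sigma framework alone. It expected the 3-chlorophenyl ring to be a slightly poorer migrating group. The forecaster reasoned that the departure of chloride would contribute no difference between the members. It expected the phenyl member to have the lower barrier and guessed a figure for the gap.

Unless something else is named, barriers are counted from the minimum at the reactant end of the path and given in electronic energy, in a conductor-like polarizable continuum model of tetrahydrofuran, at ωB97M-V/def2-TZVP//B3LYP-D3(BJ)/ma-def2-SVP (with p functions on hydrogen); the geometries were optimised in that medium too. The blind forecast that the phenyl member would have the lower barrier holds: the barrier in electronic energy above the minimum at the reactant end of the path at ωB97M-V/def2-TZVP//B3LYP-D3(BJ)/ma-def2-SVP (with p functions on hydrogen) in a conductor-like polarizable continuum model of tetrahydrofuran for the phenyl member, 20.7 kcal/mol, is lower than that for the 3-chlorophenyl member, 22.1 kcal/mol. As for the size of the effect, the blind forecast of 1.5 kcal/mol for the gap by which the phenyl member would lie below the other, both barriers taken in electronic energy above the minimum at the reactant end of the path at ωB97M-V/def2-TZVP//B3LYP-D3(BJ)/ma-def2-SVP (with p functions on hydrogen) in a conductor-like polarizable continuum model of tetrahydrofuran, came out 0.1 kcal/mol too large, which counts as a hit. Going from one member to the other, the barrier in electronic energy above the minimum at the reactant end of the path at ωB97M-V/def2-TZVP//B3LYP-D3(BJ)/ma-def2-SVP (with p functions on hydrogen) in a conductor-like polarizable continuum model of tetrahydrofuran of the 3-chlorophenyl member lies 1.4 kcal/mol above that of the phenyl member.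

Next come the two transition states. By bond order is meant the Wiberg bond order in the IAO basis, at B3LYP-D3(BJ)/ma-def2-SVP (with p functions on hydrogen). The ring's carbon C5 makes the new bond, and the inquiry begins with C5-N7. At the transition state of the 3-chlorophenyl member, N7-Cl3 is further along than C5-N7, and at the transition state of the phenyl member, C5-N7 is less advanced than N7-Cl3. The bond that C5 gives up is C5-B8. Here N7-Cl3 is further along than C5-B8 at the transition state of the 3-chlorophenyl member, and N7-Cl3 is further along than C5-B8 at the transition state of the phenyl member. Now the distances and the evenness of the bond changes: the two members are about the same in the C5-N7 distance, the C5-B8 distance, the N7-Cl3 distance, the mean share of their change in bond order that the three forming and breaking bonds have made and the synchronicity, all at the transition state. As for the position on the path, the transition state is early in both members. At the far end of the step, the reaction energy in electronic energy between the minima at the two ends of the path at ωB97M-V/def2-TZVP//B3LYP-D3(BJ)/ma-def2-SVP (with p functions on hydrogen) in a conductor-like polarizable continuum model of tetrahydrofuran for the phenyl member, -66.0 kcal/mol, is lower than that for the 3-chlorophenyl member, -64.8 kcal/mol.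

Two further barriers close the answer. The 3-chlorophenyl member comes to a barrier for the 3-chlorophenyl member of 12.1 kcal/mol in electronic energy above the minimum at the reactant end of the path at B3LYP-D3(BJ)/ma-def2-SVP (with p functions on hydrogen) in a conductor-like polarizable continuum model of tetrahydrofuran. The phenyl member shows a barrier for the phenyl member of 10.6 kcal/mol in electronic energy above the minimum at the reactant end of the path at B3LYP-D3(BJ)/ma-def2-SVP (with p functions on hydrogen) in a conductor-like polarizable continuum model of tetrahydrofuran.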